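In `CC(C)C[CH2:9]/[CH:4]=[CH:11]\[CH:8]=[CH:2]/[CH:10]=[CH2:6]>>CC(C)C\[CH:9]=[CH:4]/[CH:11]=[CH:8]\[CH:2]=[CH:10]/[CH3:6]`, the carbon C9 carries an isobutyl group, the hydrogen H9 and a second hydrogen, and its neighbour C4 opens a conjugated triene; at the other end of that triene stands C6, a terminal methylene carbon. As drawn, from left to right, this step is a [1,7]-sigmatropic hydrogen shift. The reacting stretch of the reactant is an open chain of seven carbons, in the sequence C9, C4, C11, C8, C2, C10, C6. Its three double bonds are C4-C11, C8-C2 and C10-C6, and the single bonds C11-C8 and C2-C10 link them. C9 is the one saturated carbon of this stretch, joined to C4 by a single bond. C4, C11, C8, C2 and C10 each carry one hydrogen, and C6 carries two. The double bonds C4-C11 and C8-C2 are drawn cis. The isobutyl group is joined to C9 through its methylene carbon, whose neighbour is a methine carbon bearing two methyl groups; these atoms take part in none of the bond changes, and the triene carries no other substituent. One bond breaks, H9-C9, and one forms, H9-C6. The carbon skeleton keeps every one of its connections, and the six bonds along the stretch change order: C9-C4, C11-C8 and C2-C10 each rise to a double bond, while C4-C11, C8-C2 and C10-C6 each drop to a single bond. The product is an open triene with the new double bonds C9-C4, C11-C8 and C2-C10, all three drawn cis; C6 is now a methyl carbon bearing the former H9, and C9 bears the isobutyl group and one hydrogen. B3LYP-D3(BJ)/def2-SVP, gas phase, for energies, geometries and harmonic frequencies alike; in this class one molecule passes through the saddle point, and both barriers count from the reactant at its lowest located minimum. Vibrations keep half a quantum each even at absolute zero: the zero-point energy; its change on the way to the saddle point goes into the barrier. In electronic energy 21.9 kcal/mol, with zero-point energy 19.2 kcal/mol: this reaction's correction comes to -2.7 kcal/mol. 333 reactions of the class are counted: their median correction is -2.6 kcal/mol, and four of five run from -3.0 kcal/mol to -2.2 kcal/mol. A margin of 0.4 kcal/mol around the electronic barrier less 2.6 kcal/mol took in at least four in five of these reactions: keep it for a further reaction. Here: 21.9 kcal/mol less 2.6 kcal/mol leaves 19.3 kcal/mol, against 19.2 kcal/mol computed: 0.1 kcal/mol apart, inside the margin.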